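`FC(F)(F)[C:8]([CH:9]=[CH2:5])=[CH2:2].O=C1C=C(Br)C(=O)[CH:1]=[CH:6]1`

The ring in which the bonds change holds six atoms at the saddle point, C1, C6, C2, C8, C9 and C5, in this step: `FC(F)(F)[C:8]([CH:9]=[CH2:5])=[CH2:2].O=C1C=C(Br)C(=O)[CH:1]=[CH:6]1>>O=C1C=C(Br)C(=O)[C@H:1]2[CH2:5][CH:9]=[C:8](C(F)(F)F)[CH2:2][C@@H:6]12`. As drawn, from left to right, this step is a Diels-Alder reaction. Reading the drawing, C5-C1 and C2-C6 are the two new bonds. C5-C9, C8-C2 and C1-C6 each drop to a single bond, and C9-C8 rises to a double bond. The trifluoromethyl group stands on C8, and the bromine stands on the other double bond of the ring, which stays in place. The saddle point is endo. The saddle point and the minima on both sides were optimised at B3LYP-D3(BJ)/def2-SVP, and every other level is a single point on those geometries.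

For a chemist planning this step, two questions are open. How high is the barrier at that level? How far does the number differ from one level to the next? What follows is electronic energy at B3LYP-D3(BJ)/def2-SVP in the gas phase wherever nothing else is named, with each barrier counted from the separated molecules. The calculation gives a barrier of 4.5 kcal/mol in electronic energy above the separated molecules at B3LYP-D3(BJ)/def2-SVP in the gas phase. For the step as a whole it has a reaction energy in electronic energy between the separate, relaxed molecules of the two sides at B3LYP-D3(BJ)/def2-SVP in the gas phase that comes to -46.6 kcal/mol.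

The next level leaves out the dispersion term and keeps the basis set. This single point yields a barrier of 18.7 kcal/mol in electronic energy above the separated molecules at B3LYP/def2-SVP//B3LYP-D3(BJ)/def2-SVP in the gas phase. It comes with a reaction energy in electronic energy between the separate, relaxed molecules of the two sides at B3LYP/def2-SVP//B3LYP-D3(BJ)/def2-SVP in the gas phase that comes to -37.4 kcal/mol. At B3LYP-D3(BJ)/def2-SVP, in electronic energy, the D3(BJ) dispersion term lowers the barrier, counted from the separated molecules, by 14.2 kcal/mol.

Now another basis set, still with no dispersion term. Here the saddle point has a barrier of 18.2 kcal/mol in electronic energy above the separated molecules at B3LYP/6-31G(d)//B3LYP-D3(BJ)/def2-SVP in the gas phase. The two ends of the step show a reaction energy in electronic energy between the separate, relaxed molecules of the two sides at B3LYP/6-31G(d)//B3LYP-D3(BJ)/def2-SVP in the gas phase that comes to -36.2 kcal/mol. In electronic energy in the gas phase, the change from B3LYP-D3(BJ)/def2-SVP to B3LYP/6-31G(d)//B3LYP-D3(BJ)/def2-SVP raises the barrier, counted from the separated molecules, by 13.7 kcal/mol.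

With the dispersion term back in place, a third basis set comes up. The single point on the same structures has a barrier of 9.2 kcal/mol in electronic energy above the separated molecules at B3LYP-D3(BJ)/def2-TZVP//B3LYP-D3(BJ)/def2-SVP in the gas phase. Alongside it stands a reaction energy in electronic energy between the separate, relaxed molecules of the two sides at B3LYP-D3(BJ)/def2-TZVP//B3LYP-D3(BJ)/def2-SVP in the gas phase that comes to -38.4 kcal/mol. In electronic energy in the gas phase, the change from B3LYP-D3(BJ)/def2-SVP to B3LYP-D3(BJ)/def2-TZVP//B3LYP-D3(BJ)/def2-SVP raises the barrier, counted from the separated molecules, by 4.7 kcal/mol.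

Two levels with other functionals remain. The first of them gives a barrier of 7.6 kcal/mol in electronic energy above the separated molecules at M06-2X/6-31G(d)//B3LYP-D3(BJ)/def2-SVP in the gas phase. For the whole step it has a reaction energy in electronic energy between the separate, relaxed molecules of the two sides at M06-2X/6-31G(d)//B3LYP-D3(BJ)/def2-SVP in the gas phase that comes to -51.1 kcal/mol. In electronic energy in the gas phase, the change from B3LYP-D3(BJ)/def2-SVP to M06-2X/6-31G(d)//B3LYP-D3(BJ)/def2-SVP raises the barrier, counted from the separated molecules, by 3.1 kcal/mol. The last single point carries a barrier of 2.7 kcal/mol in electronic energy above the separated molecules at PBE0-D3(BJ)/def2-SVP//B3LYP-D3(BJ)/def2-SVP in the gas phase. Its figure for the whole step is a reaction energy in electronic energy between the separate, relaxed molecules of the two sides at PBE0-D3(BJ)/def2-SVP//B3LYP-D3(BJ)/def2-SVP in the gas phase that comes to -57.6 kcal/mol. In electronic energy in the gas phase, the change from B3LYP-D3(BJ)/def2-SVP to PBE0-D3(BJ)/def2-SVP//B3LYP-D3(BJ)/def2-SVP lowers the barrier, counted from the separated molecules, by 1.8 kcal/mol. Outside that comparison, ωB97M-V/def2-TZVP, which benchmarks usually find more accurate, gives this step a barrier of 11.7 kcal/mol and a reaction energy of -47.7 kcal/mol on the same geometries.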